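We begin with what stands on the reacting atoms in `CO[c:4]1o[cH:3][cH:6][cH:1]1.CC/[CH:2]=[N:7]/C>>CC[C@H:2]1[C@:4]2(OC)O[C@@H:3]([CH:6]=[CH:1]2)[N:7]1C`. In the five-membered ring, C4 carries the methoxy group and the ring oxygen. C3 carries a hydrogen and is bonded to that same oxygen. On the other partner, C2 carries the ethyl group and a hydrogen, and it is double-bonded to N7, which carries the methyl group. Reading across the arrow, C4-C2 forms and C3-N7 forms. C2-N7 drops to a single bond. Around the ring, C4-C1 drops to a single bond, C6-C3 drops to a single bond, and C1-C6 rises to a double bond.

The step drawn here, read from left to right, is a hetero-Diels-Alder reaction of a diene with a heterodienophile.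

What should we write beside it, with only the structures in hand? The forecaster reasoned that the furan ring would have to give up its stabilization. That cost should raise the barrier and should shrink the energy released. It reasoned that an imine with no acceptor group would offer a mediocre orbital match. The forecaster argued that a carbon-nitrogen single bond formed for a double bond lost would be less favourable than in the all-carbon case. Oxygen and nitrogen on C4 and C3 of the product should give some stabilization and should help the reaction energy. The product was expected to sit below the separated partners.

Now for numbers. For the board we agree on the setting, unless another is named: electronic energy, ωB97M-V/def2-TZVP//B3LYP-D3(BJ)/def2-SVP, the gas phase, with a barrier measured from the separated molecules. The calculation locates an endo transition state, its reacting atoms forming a ring of six. It gives a 31.1 kcal/mol barrier at ωB97M-V/def2-TZVP//B3LYP-D3(BJ)/def2-SVP in the gas phase, in electronic energy, above the separated molecules. For the climb itself, the blind forecast of 27.0 kcal/mol for the barrier in electronic energy above the separated molecules at ωB97M-V/def2-TZVP//B3LYP-D3(BJ)/def2-SVP in the gas phase turned out 4.1 kcal/mol too low.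

Let us keep this same saddle point and change only the kind of energy. With zero-point energy it carries a 32.3 kcal/mol barrier at ωB97M-V/def2-TZVP//B3LYP-D3(BJ)/def2-SVP in the gas phase, in electronic energy with zero-point energy, above the separated molecules. Enthalpy brings a 31.5 kcal/mol barrier at ωB97M-V/def2-TZVP//B3LYP-D3(BJ)/def2-SVP in the gas phase, in enthalpy, above the separated molecules. Free energy brings a 45.8 kcal/mol barrier at ωB97M-V/def2-TZVP//B3LYP-D3(BJ)/def2-SVP in the gas phase, in free energy (harmonic, 1 atm), above the separated molecules. The treatment of low modes after Grimme places each vibration's entropy between that of a harmonic oscillator and that of a free rotor, closer to the rotor the softer the vibration, while zero-point energy and enthalpy stay harmonic. That treatment yields a 46.2 kcal/mol barrier at ωB97M-V/def2-TZVP//B3LYP-D3(BJ)/def2-SVP in the gas phase, in free energy (low modes after Grimme, 1 atm), above the separated molecules. Passing to the molar standard state, the harmonic treatment yields a 43.9 kcal/mol barrier at ωB97M-V/def2-TZVP//B3LYP-D3(BJ)/def2-SVP in the gas phase, in free energy (harmonic, 1 M), above the separated molecules. The low-mode treatment in that standard state yields a 44.3 kcal/mol barrier at ωB97M-V/def2-TZVP//B3LYP-D3(BJ)/def2-SVP in the gas phase, in free energy (low modes after Grimme, 1 M), above the separated molecules.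

Where does the step lead? The path ends with a -2.9 kcal/mol reaction energy at ωB97M-V/def2-TZVP//B3LYP-D3(BJ)/def2-SVP in the gas phase, in electronic energy, between the minima at the two ends of the path. The geometry level has a 3.3 kcal/mol reaction energy at B3LYP-D3(BJ)/def2-SVP in the gas phase, in electronic energy, between the minima at the two ends of the path. The separated molecules give a -5.7 kcal/mol reaction energy at ωB97M-V/def2-TZVP//B3LYP-D3(BJ)/def2-SVP in the gas phase, in electronic energy, between the separate, relaxed molecules of the two sides. The blind forecast of -10.0 kcal/mol for the reaction energy in electronic energy between the separate, relaxed molecules of the two sides at ωB97M-V/def2-TZVP//B3LYP-D3(BJ)/def2-SVP in the gas phase turned out 4.3 kcal/mol too low.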